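The ring to watch in `Clc1ccccc1[N:3]=[N+:8]=[N-:9].O=[N+]([O-])[C:2]1=[CH:5]CCC1>>O=[N+]([O-])[C@:2]12CCC[C@H:5]1[N:9]=[N:8][N:3]2c1ccccc1Cl` is the one the reacting atoms form at the saddle point, five atoms in all: N3, N8, N9, C5 and C2. The step drawn here, read from left to right, is a 1,3-dipolar cycloaddition of an azide to an alkene. Reading the drawing: N3 is the azide nitrogen that carries the chlorophenyl ring, N9 is the terminal nitrogen, and N8 stands between them. C2 carries the nitro group, C5 carries a hydrogen, and these two are the double-bonded carbons of the five-membered carbocycle. Two bonds form, N3-C2 and N9-C5. C2-C5 drops to a single bond, and so does N3-N8.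

The saddle point and the minima on both sides were optimised at B3LYP-D3(BJ)/def2-SVP; every other level in these notes is a single point on those geometries. Open questions: how high is the barrier at each level, what is the reaction energy at each, and how far does each barrier sit from the value at the geometry's own level?

For these notes, unless something else is named, an energy here is an electronic energy at B3LYP-D3(BJ)/def2-SVP in the gas phase and a barrier is counted from the separated molecules. Reference values first: the calculation gives a 6.3 kcal/mol barrier in electronic energy above the separated molecules at B3LYP-D3(BJ)/def2-SVP in the gas phase. The step as a whole comes out with a reaction energy that comes to -30.8 kcal/mol in electronic energy between the separate, relaxed molecules of the two sides at B3LYP-D3(BJ)/def2-SVP in the gas phase.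

Now swap the basis set alone, which brings a 5.8 kcal/mol barrier in electronic energy above the separated molecules at B3LYP-D3(BJ)/6-31G(d)//B3LYP-D3(BJ)/def2-SVP in the gas phase. Beside it stands a reaction energy that comes to -31.1 kcal/mol in electronic energy between the separate, relaxed molecules of the two sides at B3LYP-D3(BJ)/6-31G(d)//B3LYP-D3(BJ)/def2-SVP in the gas phase. With B3LYP-D3(BJ)/def2-SVP as the reference, B3LYP-D3(BJ)/6-31G(d)//B3LYP-D3(BJ)/def2-SVP moves the barrier, counted from the separated molecules, by no more than 0.5 kcal/mol, in electronic energy in the gas phase: the two values count as about the same.

Next, a second functional on the basis set of the geometry, with a 6.2 kcal/mol barrier in electronic energy above the separated molecules at PBE0-D3(BJ)/def2-SVP//B3LYP-D3(BJ)/def2-SVP in the gas phase. Its partner number is a reaction energy that comes to -37.6 kcal/mol in electronic energy between the separate, relaxed molecules of the two sides at PBE0-D3(BJ)/def2-SVP//B3LYP-D3(BJ)/def2-SVP in the gas phase. With B3LYP-D3(BJ)/def2-SVP as the reference, PBE0-D3(BJ)/def2-SVP//B3LYP-D3(BJ)/def2-SVP moves the barrier, counted from the separated molecules, by no more than 0.1 kcal/mol, in electronic energy in the gas phase: the two values count as about the same.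

Keep that functional and swap the basis set, and on the same geometries this brings a 10.9 kcal/mol barrier in electronic energy above the separated molecules at PBE0-D3(BJ)/def2-TZVP//B3LYP-D3(BJ)/def2-SVP in the gas phase. For the whole step there is a reaction energy that comes to -31.2 kcal/mol in electronic energy between the separate, relaxed molecules of the two sides at PBE0-D3(BJ)/def2-TZVP//B3LYP-D3(BJ)/def2-SVP in the gas phase. With B3LYP-D3(BJ)/def2-SVP as the reference, PBE0-D3(BJ)/def2-TZVP//B3LYP-D3(BJ)/def2-SVP gives a barrier, counted from the separated molecules, that is 4.6 kcal/mol higher, in electronic energy in the gas phase.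

The third functional closes the list, with a 15.9 kcal/mol barrier in electronic energy above the separated molecules at ωB97X-D/def2-TZVP//B3LYP-D3(BJ)/def2-SVP in the gas phase. Its value for the whole step is a reaction energy that comes to -30.5 kcal/mol in electronic energy between the separate, relaxed molecules of the two sides at ωB97X-D/def2-TZVP//B3LYP-D3(BJ)/def2-SVP in the gas phase. With B3LYP-D3(BJ)/def2-SVP as the reference, ωB97X-D/def2-TZVP//B3LYP-D3(BJ)/def2-SVP gives a barrier, counted from the separated molecules, that is 9.6 kcal/mol higher, in electronic energy in the gas phase.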